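Groups at the reacting atoms, as drawn in `C[C:4]([CH3:7])=[CH:1][N-:8][N+:9]#[C:3]C1CCCC1>>C[C:4](=[CH2:7])/[CH:1]=[N:8]\[N:9]=[CH:3]\C1CCCC1`: C3 carries a cyclopentyl ring, and C7 is a methyl carbon on C4, which bears a second methyl group. The step drawn here, read from left to right, is a [1,6] shift of hydrogen from a methyl group, cis to the dipole on the far carbon of the vinyl group, to the nitrile carbon of an N-vinyl nitrile imine, giving an azine. This shift is one of two rival steps of this nitrile imine, and this calculation does not show it to beat the other, ring closure to a 4H-pyrazole. Left side, `C[C:4]([CH3:7])=[CH:1][N-:8][N+:9]#[C:3]C1CCCC1`: a molecule neutral overall, an open chain with the cyclopentyl ring at one end. C3 is triple-bonded to N9, N9 carries the formal plus charge, N8 carries the formal minus charge, and N8 is joined to C1, which is double-bonded to C4. Right side, `[CH2:7]=[C:4](C)/[CH:1]=[N:8]\[N:9]=[CH:3]\C1CCCC1`: the azine, with no formal charges, and an isopropenyl group on C1. New on the product side is H7-C3; gone is H7-C7. H7 passes from C7 to C3, and C3 ends up carrying the former H7 beside its cyclopentyl ring. C7 becomes a methylene end. C7-C4 rises to a double bond, and C1-N8 rises to a double bond. C4-C1 drops to a single bond. N9-C3 is drawn triple on the left and double on the right. The comparison is of electronic energies in the gas phase; each reaction energy is taken between the reactant and the product, each at its lowest located minimum; the two levels differ in how the energy is computed, not in the structures: the geometries are those of B3LYP-D3(BJ)/def2-SVP. For this step the calculation gives a reaction energy of -19.5 kcal/mol at M06-2X/def2-TZVP and of -22.6 kcal/mol at ωB97M-V/def2-TZVP; that is a shift of -3.1 kcal/mol. For this class (99 counted steps), the median shift is -3.7 kcal/mol, with eight of ten between -5.1 kcal/mol and -2.9 kcal/mol; this step, one of those counted, lies inside that span. On a further step of the class, the class's rule gives that step's reaction energy at ωB97M-V/def2-TZVP as the one at M06-2X/def2-TZVP less 3.7 kcal/mol, give or take 1.4 kcal/mol, that span's farthest reach from its median; the margin tells how well the one level can stand in for the other in this class, not how accurate either is. Applied to this step, the rule turns -19.5 kcal/mol into -23.2 kcal/mol (less 3.7 kcal/mol), where ωB97M-V/def2-TZVP gives -22.6 kcal/mol; the difference, 0.6 kcal/mol, is inside the margin; taken over unchanged, the value at M06-2X/def2-TZVP would lie 3.1 kcal/mol from the one at ωB97M-V/def2-TZVP.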